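`C=C/[CH:3]=[N+:8](/C)[CH2-:2].CO[CH:4]=[CH2:6]>>C=C[C@@H:3]1[N:8](C)[CH2:2][C@@H:4](OC)[CH2:6]1`

`C/[N+:8]([CH2-:2])=[CH:3]/C.CO[CH:4]=[CH2:6]>>CO[C@@H:4]1[CH2:2][N:8](C)[C@@H:3](C)[CH2:6]1`

One class holds both reactions shown: taken from left to right as drawn, either one is a 1,3-dipolar cycloaddition of an azomethine ylide to an alkene.

Both reactions use one alkene, `CO[CH:4]=[CH2:6]`, which carries a methoxy group on C4 and ends in the methylene carbon C6. The left-hand side of each reaction holds this alkene and an azomethine ylide: `C=C/[CH:3]=[N+:8](/C)[CH2-:2]` in the vinyl member, `C/[N+:8]([CH2-:2])=[CH:3]/C` in the methyl member. Each ylide has a chain of three atoms, C3, N8 and C2, with a double bond between C3 and N8, a positive charge on N8 and a negative charge on the methylene carbon C2. The right-hand side of each reaction is one molecule with a saturated five-membered nitrogen ring: `C=C[C@@H:3]1[N:8](C)[CH2:2][C@@H:4](OC)[CH2:6]1` for the vinyl member, `CO[C@@H:4]1[CH2:2][N:8](C)[C@@H:3](C)[CH2:6]1` for the methyl member. The ring runs N8, C2, C4, C6, C3 and back to N8. Two bonds are new on the right-hand side: C3-C6 forms and C2-C4 forms. C3-N8 drops to a single bond, C6-C4 drops to a single bond, and the charges on N8 and C2 are gone. The one changed group sits on C3, an atom whose bonds change, on both sides of the reaction: a vinyl group in the vinyl member, a methyl group in the methyl member.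

The reaction energies compared are electronic ones, from the single level B3LYP-D3(BJ)/def2-SVP; right-hand side less left-hand side, taken between the separate, relaxed molecules of the two sides: that is either member's reaction energy; reaction energies are ranked with their signs, the more negative being the lower, and not ranked at 1.0 kcal/mol or less apart; the structures of reactants and products were optimised once, in the gas phase, and both media use them.

The reaction energies in the gas phase are -56.3 kcal/mol (the vinyl member) and -62.7 kcal/mol (the methyl member), so that the methyl member lies 6.4 kcal/mol lower.

For the reaction energy in a conductor-like polarizable continuum model of toluene the calculation returns -54.5 kcal/mol for the vinyl member and -61.4 kcal/mol for the methyl member; the methyl member's reaction energy is the lower of the two, by 6.9 kcal/mol.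

Run the methyl member's reaction forwards and the vinyl member's backwards, on paper: the energy of that exchange is the methyl member's reaction energy less the vinyl member's.

As the medium changes, the vinyl member's reaction energy shifts by +1.8 kcal/mol, the methyl member's by +1.3 kcal/mol; the difference was -6.4 kcal/mol and becomes -6.9 kcal/mol: a change of 0.5 kcal/mol.

For this class the count runs over 381 pairs, which draw on 354 reactions: the median shift of a reaction energy is 2.3 kcal/mol in size, the median change of a difference 0.3 kcal/mol; eight in ten differences change by 0.5 kcal/mol or less; a lower member is named in the gas phase in 298 pairs; in the conductor-like model of toluene that member stays lower in 288, gives way in none, and the call is too close in 10; that count includes this pair.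

If the pair is a new one of this class, take the difference as it stands in the gas phase and use that value in the conductor-like model of toluene: eight pairs out of ten stay within 0.5 kcal/mol; the ranking is kept in 288 of 298 ranked pairs; for a single reaction energy the median shift is 2.3 kcal/mol, two times the difference's 0.3 kcal/mol or more; the 0.5 kcal/mol reflects how the differences scatter, not how accurate the continuum model is.

In this pair the difference changes by 0.5 kcal/mol, within the rule's 0.5 kcal/mol; the ranking is the same both times: the methyl member lies lower in the gas phase and in the conductor-like model of toluene.

How often such an estimate holds was counted on some computed cases of the class; for further cases it may hold less often.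

On the same geometries the more reliable ωB97M-V/def2-TZVP gives gas-phase reaction energies of -65.0 kcal/mol for the vinyl member and -68.1 kcal/mol for the methyl member.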